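The question is how high the barrier of the addition of `[CH2:8]=[C:9](C)CC` to `C[c:10]1[n:7][cH:1][cH:3][n:6][n:11]1` stands, and how that number varies with the kind of energy and the level of theory.

The molecule `C[c:10]1[n:7][cH:1][cH:3][n:6][n:11]1` is a six-membered ring with three nitrogen atoms. A methyl group sits on C10, which is bonded to N7 and N11; C1 and C3 each carry one hydrogen, and N6 is bonded to N11. In `[CH2:8]=[C:9](C)CC` the double bond joins C8, a methylene end, to C9, which bears a methyl group and an ethyl group. Two bonds form, C10-C9 and C3-C8. C9-C8 drops to a single bond, and N11-N6 and N7-C1 gain double-bond character in the bridged product `CC[C@]1(C)C[C@H]2C=N[C@]1(C)N=N2`.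

The forecaster reasoned that an alkene with only alkyl groups would be a weak pi donor. It reasoned that the methyl group on C10 would make the ring a slightly poorer acceptor. It expected the bond between C9 and C10 to place two quaternary carbons side by side and so to raise the barrier. For the reaction energy, the forecaster reasoned that two new sigma bonds would be set against two lost pi bonds and the lost stabilisation of the ring. It expected a reaction that releases energy even after the cost of the bridged bicycle and the adjacent quaternary centres.

Now to the numbers: energies are given in electronic energy at ωB97M-V/def2-TZVP//B3LYP-D3(BJ)/def2-SVP in the gas phase, unless something else is named, and a barrier is counted from the separated molecules. The calculation finds a 22.8 kcal/mol barrier in electronic energy above the separated molecules at ωB97M-V/def2-TZVP//B3LYP-D3(BJ)/def2-SVP in the gas phase. The blind forecast of 30.0 kcal/mol for the barrier in electronic energy above the separated molecules at ωB97M-V/def2-TZVP//B3LYP-D3(BJ)/def2-SVP in the gas phase lies 7.2 kcal/mol over the calculated value. For the whole step, the computed result is a reaction energy in electronic energy between the separate, relaxed molecules of the two sides at ωB97M-V/def2-TZVP//B3LYP-D3(BJ)/def2-SVP in the gas phase that comes to -14.9 kcal/mol. The blind forecast of -12.0 kcal/mol for the reaction energy in electronic energy between the separate, relaxed molecules of the two sides at ωB97M-V/def2-TZVP//B3LYP-D3(BJ)/def2-SVP in the gas phase lies 2.9 kcal/mol over the calculated value.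

Back at the barrier, the kind of energy comes next. Zero-point energy brings a 24.5 kcal/mol barrier in electronic energy with zero-point energy above the separated molecules at ωB97M-V/def2-TZVP//B3LYP-D3(BJ)/def2-SVP in the gas phase. Enthalpy stands at a 23.7 kcal/mol barrier in enthalpy above the separated molecules at ωB97M-V/def2-TZVP//B3LYP-D3(BJ)/def2-SVP in the gas phase. Free energy gives a 38.7 kcal/mol barrier in free energy (harmonic, 1 atm) above the separated molecules at ωB97M-V/def2-TZVP//B3LYP-D3(BJ)/def2-SVP in the gas phase. With the harmonic treatment kept and the standard state changed, the step has a 36.8 kcal/mol barrier in free energy (harmonic, 1 M) above the separated molecules at ωB97M-V/def2-TZVP//B3LYP-D3(BJ)/def2-SVP in the gas phase.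

The treatment of low modes after Grimme gives each vibration an entropy between that of a harmonic oscillator and that of a free rotor, closer to the rotor the softer the vibration, while zero-point energy and enthalpy stay harmonic. Applied to the free energy, this treatment yields a 38.6 kcal/mol barrier in free energy (low modes after Grimme, 1 atm) above the separated molecules at ωB97M-V/def2-TZVP//B3LYP-D3(BJ)/def2-SVP in the gas phase. With the standard state changed as well, the result is a 36.7 kcal/mol barrier in free energy (low modes after Grimme, 1 M) above the separated molecules at ωB97M-V/def2-TZVP//B3LYP-D3(BJ)/def2-SVP in the gas phase.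

The level of theory is the remaining question, and the geometries stay as they are. With the saddle point and the minima on both sides kept as optimised at B3LYP-D3(BJ)/def2-SVP, the barrier in electronic energy above the separated molecules in the gas phase comes to 18.4 kcal/mol at B3LYP-D3(BJ)/def2-SVP, 29.5 kcal/mol at B3LYP/6-31G(d), 22.7 kcal/mol at B3LYP-D3(BJ)/def2-TZVP, 15.2 kcal/mol at PBE0-D3(BJ)/def2-SVP and 22.8 kcal/mol at ωB97M-V/def2-TZVP. Taken one at a time, set against B3LYP-D3(BJ)/def2-SVP, B3LYP/6-31G(d)//B3LYP-D3(BJ)/def2-SVP raises the barrier, counted from the separated molecules, by 11.2 kcal/mol, both in electronic energy in the gas phase. In the same way, set against B3LYP-D3(BJ)/def2-SVP, B3LYP-D3(BJ)/def2-TZVP//B3LYP-D3(BJ)/def2-SVP raises the barrier, counted from the separated molecules, by 4.3 kcal/mol, both in electronic energy in the gas phase. Last, set against B3LYP-D3(BJ)/def2-SVP, PBE0-D3(BJ)/def2-SVP//B3LYP-D3(BJ)/def2-SVP lowers the barrier, counted from the separated molecules, by 3.2 kcal/mol, both in electronic energy in the gas phase.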